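I start with the drawing. Here is the step: `C[Si](C)(C)[CH:3]=[N+:8]=[N-:5].N#CC[C:2]#[CH:6]>>C[Si](C)(C)[C@@H:3]1[N:8]=[N:5][CH:6]=[C:2]1CC#N`. C3 carries a trimethylsilyl group and one hydrogen. C3 is double-bonded to N8, which carries the formal positive charge. N5 sits at the end of that chain and carries the formal negative charge. On the other partner, C2 and C6 share the triple bond. C6 is the terminal carbon and bears a hydrogen. C2 bears the cyanomethyl group, whose cyano group stands one carbon further out. Two bonds form: C3-C2 and N5-C6. C3-N8 drops to a single bond, and C2-C6 drops to a double bond. The product is a ring of five atoms.

The step drawn here, read from left to right, is a 1,3-dipolar cycloaddition of a diazo compound to an alkyne.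

What about the height of the climb? The forecaster reasoned that the cyanomethyl group would lower the alkyne's frontier orbital. It reasoned that the silyl group would raise the dipole's occupied orbital. The forecaster judged both effects to be small. It expected neither group to move the barrier much.

What about the energy released? The forecaster reasoned that two pi bonds would give way to two new single bonds. It thought the diazo unit's lost stabilisation would cost some energy. It expected the new ring to outweigh that cost and the reaction to run downhill.

Now I need a number. Here the level is ωB97M-V/def2-TZVP//B3LYP-D3(BJ)/def2-SVP in the gas phase, energies are told in electronic energy and a barrier is measured from the separated molecules, save where something else is named. The calculation arrives at a barrier of 15.7 kcal/mol in electronic energy above the separated molecules at ωB97M-V/def2-TZVP//B3LYP-D3(BJ)/def2-SVP in the gas phase. The blind forecast of 13.0 kcal/mol for the barrier in electronic energy above the separated molecules at ωB97M-V/def2-TZVP//B3LYP-D3(BJ)/def2-SVP in the gas phase turned out 2.7 kcal/mol too low.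

Where do I count from? The path itself begins at a complex of the two partners. That zero yields a barrier of 20.4 kcal/mol in electronic energy above the complex of the two partners at ωB97M-V/def2-TZVP//B3LYP-D3(BJ)/def2-SVP in the gas phase. I want the distance between the two zeros too. Counted from the complex of the two partners the barrier in electronic energy at B3LYP-D3(BJ)/def2-SVP in the gas phase is 7.0 kcal/mol higher than counted from the separated molecules. One caution: in a basis of this size each partner borrows the other's basis functions once the two are close, which lowers the complex and the transition state by a few kcal/mol against the separated molecules (basis-set superposition).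

Now I keep the geometries and change the level alone. Side by side, the barrier in electronic energy above the separated molecules in the gas phase, always with the saddle point and the minima on both sides as optimised at B3LYP-D3(BJ)/def2-SVP, comes to 10.9 kcal/mol at B3LYP-D3(BJ)/def2-SVP, 13.4 kcal/mol at M06-2X/6-31G(d), 14.5 kcal/mol at ωB97X-D/def2-SVP, 17.6 kcal/mol at ωB97X-D/def2-TZVP and 15.7 kcal/mol at ωB97M-V/def2-TZVP. I take the shifts one at a time. To begin, from B3LYP-D3(BJ)/def2-SVP to M06-2X/6-31G(d)//B3LYP-D3(BJ)/def2-SVP the barrier, counted from the separated molecules, rises by 2.5 kcal/mol; both barriers are in electronic energy in the gas phase. Next, from B3LYP-D3(BJ)/def2-SVP to ωB97X-D/def2-SVP//B3LYP-D3(BJ)/def2-SVP the barrier, counted from the separated molecules, rises by 3.6 kcal/mol; both barriers are in electronic energy in the gas phase. The third comparison: from B3LYP-D3(BJ)/def2-SVP to ωB97X-D/def2-TZVP//B3LYP-D3(BJ)/def2-SVP the barrier, counted from the separated molecules, rises by 6.7 kcal/mol; both barriers are in electronic energy in the gas phase.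

The continuum media come last. The barrier, counted from the separated molecules, rises by 2.3 kcal/mol on the way from the gas phase into a conductor-like polarizable continuum model of acetonitrile, at B3LYP-D3(BJ)/def2-SVP, in electronic energy; with the other model of that solvent, the barrier, counted from the separated molecules, rises by 1.5 kcal/mol on the way from the gas phase into the SMD (solvation model based on density) continuum model of acetonitrile, at B3LYP-D3(BJ)/def2-SVP, in electronic energy. Then I turn to the second solvent. The barrier, counted from the separated molecules, rises by 1.3 kcal/mol on the way from the gas phase into a conductor-like polarizable continuum model of toluene, at B3LYP-D3(BJ)/def2-SVP, in electronic energy; with its other model, the barrier, counted from the separated molecules, moves by 0.9 kcal/mol on the way from the gas phase into the SMD (solvation model based on density) continuum model of toluene, at B3LYP-D3(BJ)/def2-SVP, in electronic energy: the two values count as about the same.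

Where does the step lead? I note a reaction energy that comes to -51.5 kcal/mol in electronic energy between the minima at the two ends of the path at B3LYP-D3(BJ)/def2-SVP in the gas phase. I write down a reaction energy that comes to -54.3 kcal/mol in electronic energy between the minima at the two ends of the path at ωB97M-V/def2-TZVP//B3LYP-D3(BJ)/def2-SVP in the gas phase. I finish with a reaction energy that comes to -59.0 kcal/mol in electronic energy between the separate, relaxed molecules of the two sides at ωB97M-V/def2-TZVP//B3LYP-D3(BJ)/def2-SVP in the gas phase. The blind forecast of -46.0 kcal/mol for the reaction energy in electronic energy between the separate, relaxed molecules of the two sides at ωB97M-V/def2-TZVP//B3LYP-D3(BJ)/def2-SVP in the gas phase turned out 13.0 kcal/mol too high.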